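What could the forecaster see? The drawn structures, the bonds that change, the level and the medium. What could it not see? Any number from the calculation. So I begin with the drawing, as it did, and I read it slowly.

The drawing is this: `c1ccc([CH:9]=[N+:3]=[N-:4])cc1.COC[C:1]#[CH:2]>>COC[C:1]1=[CH:2][C@H:9](c2ccccc2)[N:3]=[N:4]1`.

The step drawn here, read from left to right, is a 1,3-dipolar cycloaddition of a diazo compound to an alkyne.

Partner A is `[N-:4]=[N+:3]=[CH:9]c1ccccc1`, which bears N3, N4 and C9, and partner B is `[CH:2]#[C:1]COC`, which bears C1 and C2.

I walk along partner A. C9 carries one hydrogen and the phenyl ring. C9 is joined to N3, N3 is joined to N4, and N4 is the end of the chain. As drawn, N3 has the positive formal charge and N4 the negative one. Now partner B. C1 and C2 are joined by a triple bond. C2 is the terminal carbon and carries one hydrogen. C1 carries the methoxymethyl arm.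

Now the right-hand side. Two bonds form: C9-C2 and N4-C1. The product has a ring of five atoms: C1, C2, C9, N3 and N4. C9-N3 drops to a single bond. C2-C1 is drawn triple on the left and double on the right. N4-N3 is drawn double on both sides. C9 ends up as a stereocentre, still bearing the phenyl ring. That much I can commit to from the drawing alone.

Now I retell the forecast. The forecaster reasoned that C9 should be the nucleophilic end of the dipole. It thought the phenyl group should enlarge and raise the filled orbital there. It reasoned that C2 should have the larger coefficient in the empty orbital of the alkyne. It expected the strongest interaction between C9 and C2. The bond from N4 to C1 was thought to be the weaker partner. It expected C9-C2 to be fairly short at the transition state and N4-C1 considerably longer.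

Next came the position of the transition state. The forecaster reasoned that a strongly exothermic step should reach its transition state early. It pictured both forming bonds as still long.

Then came the barrier. The forecaster thought phenyl conjugation should stabilise the dipole and raise the barrier somewhat. It judged the ether arm to be nearly neutral electronically. It concluded with a single figure for the barrier.

I turn to the calculation and ask about the shape of the path. The path has a single stage.

So there is one transition state to look at, and I take the forming bonds one at a time. The optimised structure has C9-C2 at 2.21 Å at the transition state. The forecast of 2.25 Å for C9-C2 proved 0.04 Å too long, which counts as a hit.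

I move to the second forming bond. The same structure has N4-C1 at 2.32 Å. The forecast of 2.55 Å for N4-C1 proved 0.23 Å too long.

For scale, I go to the finished ring. There the calculation has C9-C2 at 1.50 Å at the product end of the path and N4-C1 at 1.44 Å.

Lengths alone leave me short of a measure of progress, so I need bond orders. Charges are IAO charges and bond orders are Wiberg bond orders in the IAO basis, at B3LYP-D3(BJ)/def2-SVP.

Back at the transition state, the forming bonds carry a bond order of 0.31 for C9-C2 at the transition state and a bond order of 0.25 for N4-C1. The bonds of the two partners stand at a bond order of 1.26 for C9-N3, a bond order of 2.55 for C2-C1 and a bond order of 2.28 for N4-N3.

How far have the forming bonds come? C9-C2 has made 30% of its change in bond order, and N4-C1 has made 23% of its change in bond order. On average the two forming bonds stand at 27% of their change in bond order. The blind forecast that the transition state would be early holds: the transition state is early.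

I check the charges, each atom against itself. The path takes C9 with a charge of -0.22 e at the reactant end of the path to C9 with a charge of -0.11 e at the transition state. It also takes C2 with a charge of -0.22 e at the reactant end of the path to C2 with a charge of -0.24 e at the transition state. Between the partners, partner A has given up 0.09 e of charge at the transition state, and partner B has taken up 0.09 e of charge at the transition state.

Energy remains, and I commit to one convention for it. What follows is electronic energy at ωB97M-V/def2-TZVP on geometries from B3LYP-D3(BJ)/def2-SVP in the gas phase, with each barrier counted from the separated molecules, wherever nothing else is named.

What does it cost to reshape each partner? Partner A needs 17.5 kcal/mol of electronic energy to distort partner A into its transition-state shape at B3LYP-D3(BJ)/def2-SVP in the gas phase. Partner B needs 8.0 kcal/mol of electronic energy to distort partner B into its transition-state shape at B3LYP-D3(BJ)/def2-SVP in the gas phase. Against these two costs stands an electronic interaction energy of -14.3 kcal/mol between the two distorted partners at the transition state at B3LYP-D3(BJ)/def2-SVP in the gas phase.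

The 17.5 kcal/mol of electronic energy to distort partner A, the 8.0 kcal/mol of electronic energy to distort partner B and the electronic interaction energy of -14.3 kcal/mol between them add up to the barrier of 11.2 kcal/mol in electronic energy above the separated molecules at B3LYP-D3(BJ)/def2-SVP in the gas phase.

I look across the whole step. It comes to a -54.5 kcal/mol reaction energy between the separate, relaxed molecules of the two sides, in electronic energy at ωB97M-V/def2-TZVP//B3LYP-D3(BJ)/def2-SVP in the gas phase.

One question is left: how high is the climb? The calculation arrives at a 14.5 kcal/mol barrier above the separated molecules, in electronic energy at ωB97M-V/def2-TZVP//B3LYP-D3(BJ)/def2-SVP in the gas phase. The blind forecast of 16.0 kcal/mol for the barrier in electronic energy above the separated molecules at ωB97M-V/def2-TZVP//B3LYP-D3(BJ)/def2-SVP in the gas phase proved 1.5 kcal/mol too high, which counts as a hit.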